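Start with the groups on the reacting atoms in `C[C:7](=[CH2:3])[CH2:5][S@@:1](C)=[N:2]C(=O)C1CCC1>>C[C:7]([CH2:3][N:2](C(=O)C1CCC1)[S:1]C)=[CH2:5]`. As drawn, from left to right, this step is a [2,3] rearrangement of an allyl sulfilimine to an N-allyl sulfenamide. In the reactant, S1 carries a methyl group, the allyl chain through its methylene carbon C5, and a double bond to N2, and it is drawn as a stereocentre. N2 bears an acyl group whose carbonyl carbon is attached to a cyclobutane ring. From C5 the chain runs to C7, which carries a methyl group and is joined by a double bond to the terminal methylene carbon C3. The C3-N2 bond forms between the far end of the chain and the nitrogen, and C5-S1 breaks. C3-C7 drops to a single bond, and C7-C5 rises to a double bond, which makes C5 the terminal methylene of the product. The sulfur-nitrogen link is drawn double in the reactant and single in the product. N2 in the product has three partners: the acyl group, C3 and S1. S1 there has two partners and carries no stereo mark.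

Barriers are heights above the reactant at its lowest located minimum; a solvent model enters by single points alone, on the geometries optimised in the gas phase; the barriers told here are electronic energies, all at B3LYP-D3(BJ)/def2-SVP. From a conductor-like polarizable continuum model of acetonitrile to the SMD (solvation model based on density) continuum model of acetonitrile this step's barrier goes from 18.3 kcal/mol to 17.7 kcal/mol; that makes a shift of -0.6 kcal/mol. Looking at all 43 counted steps of this class, the barrier shifts by a median of -0.7 kcal/mol, in eight of ten steps by -0.8 kcal/mol to -0.4 kcal/mol; this step, itself counted, lies within that span. Should a further step of the class come up, to get the barrier in the SMD model of acetonitrile, take 0.7 kcal/mol off the one in the conductor-like model of acetonitrile, plus or minus 0.3 kcal/mol (so far does the span reach from its median); the margin speaks of the shift alone and leaves open whether either model is right. Taking this step as the case, 18.3 kcal/mol less 0.7 kcal/mol is 17.6 kcal/mol; computed in the SMD model of acetonitrile, the barrier is 17.7 kcal/mol, a distance of 0.1 kcal/mol, inside the margin; with nothing taken off the gap would be 0.6 kcal/mol. On the same geometries the more reliable ωB97M-V/def2-TZVP puts this step's gas-phase barrier 11.4 kcal/mol higher than B3LYP-D3(BJ)/def2-SVP does.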